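The same epoxide, the same oxygen-containing ring, the same amide and the same carbamate tail stand on both sides of this step. Here is the molecule: `C[C@@H](/C=C\C([NH:1][C@@H:6]1[CH2:8][CH2:3][C@@H:2]([CH2:7][CH2:4]1)[CH2:5]/C=C(C)/C=C/[C@@H]1C[C@@]2(OC2)CC(C)(C)O1)=O)OC(=O)N1CCN(C)CC1`. Look first at the ring C2-C3-C8-C6-C4-C7, the part that moves. Walk around it from C2 and you pass C3 and C8 along the first edge, then C7 and C4 along the other, with C6 facing C2 across the ring. What happens to this ring? No bond forms or breaks: this is a cyclohexane ring passing out of its chair. C2 carries the chain through C5, and that chain leads on to the epoxide-bearing ring. C6 carries the amide through N1, and the amide leads on to the carbamate tail. C5 on C2 is equatorial and N1 on C6 is axial in the starting chair. The coordinates and energies stem from a neural network potential, OrbMol v2.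

The forecaster, given only the drawing and the motion, read the groups as cis and took the start for an already somewhat strained chair, with N1 in gauche contact with the axial hydrogens on C3 and C7. It then turned to parent cyclohexane, whose climb to the half-chair and whose twist-boat served as its yardsticks. Neither substituent sat on a carbon that had to bear unusual crowding, and a cis pattern suited a twist-boat well, for both groups could take roomy, nearly equatorial places there. It reasoned that this release of strain at N1 would lower the end energy and, in part, the barrier. The amide was planar at nitrogen and small at its point of attachment, however, and the forecaster therefore judged the relief limited. It set aside the epoxide-bearing ring and the carbamate tail as too remote to feel the motion, and it assumed that no folding around the amide hydrogen took place. Its call was a barrier a little under the parent's and a twist-boat somewhat above the start.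

What did the calculation find? From the chair the ring goes over to a boat-like form. The ring's puckering amplitude moves from 0.55 Å through 0.56 Å at the transition state to 0.70 Å. The measure is gas-phase electronic energy, from the starting form. On this path the ring meets a 5.2 kcal/mol barrier. The path was followed from one starting conformer. Where does the ring end up? The second minimum sits 1.3 kcal/mol above the first. You can also read off a return barrier of 3.9 kcal/mol.

How did the forecast fare? On the barrier the forecaster said 9.8 kcal/mol, which is 4.6 kcal/mol too high. On the end minus the start the forecaster offered 4.4 kcal/mol, which is 3.1 kcal/mol too high. The potential imitates ωB97M-V in def2-TZVPD. Now go back to the chair you began from and keep a thought in mind. A chair with an axial group need not be the lower of the ring's two chairs. The inverted chair lies beyond this step and was not computed.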